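Which bonds have to be made and broken in `N#CC[C:8]1=[CH:7][C@H:5](c2ccccc2)[O:2][C:4](=O)[CH2:6]1>>N#CC[C:8](/[CH:7]=[CH:5]/c1ccccc1)=[CH2:6].O=[C:4]=[O:2]`? C6-C4 breaks and C5-O2 breaks. Those are the two bonds that go, and no bond forms between atoms that were unbonded in the reactant. What about the rest? C6-C8 rises to a double bond, C7-C5 rises to a double bond, O2-C4 rises to a double bond, and C8-C7 drops to a single bond. Every change sits on a pair of atoms that is already joined.

Now look at the reactant, `N#CC[C:8]1=[CH:7][C@H:5](c2ccccc2)[O:2][C:4](=O)[CH2:6]1`, a six-membered ring ester. Walk round it with me. Start at C8, which carries the cyanomethyl group and is doubly bonded to C7. C7 is joined to C5, and C5 bears the phenyl group and one hydrogen. C5 is joined to the ring oxygen O2, O2 to the carbonyl carbon C4, C4 to the methylene carbon C6, and C6 to C8.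

Where does each atom end up? C4 and O2 leave the ring and, with the carbonyl oxygen, make up carbon dioxide, `O=C=O`. C6, C8, C7 and C5 stay bonded in a chain of four carbons, and that chain is the diene `[CH2:6]=[C:8](/[CH:7]=[CH:5]/c1ccccc1)CC#N`. C6 is now its methylene end, and C5 is the end that bears the phenyl group. What happens to the substituents? The cyanomethyl group stays on C8, the phenyl group stays on C5, and no bond inside either group changes. You can also see what becomes of the stereocentre: C5 is one in the reactant, and in the diene it is an alkene carbon with one hydrogen, so the stereocentre is gone.

One saddle point connects the ring to both products. How high does the calculation put the climb to it?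

No structure was relaxed in a solvent: each number there rests on single points at the gas-phase geometries and is set against the gas phase; energies are electronic, at B3LYP-D3(BJ)/def2-SVP, the barrier counted from the minimum at the reactant end of the path; 0.5 kcal/mol or less counts as about the same. For this loss of carbon dioxide the calculation finds a barrier of 29.8 kcal/mol in the gas phase. The conductor-like model lowers the barrier by 3.4 kcal/mol in acetonitrile and lowers it by 1.8 kcal/mol in toluene. SMD lowers the barrier by 2.6 kcal/mol in acetonitrile and lowers it by 1.3 kcal/mol in toluene. The two continuum models part most for acetonitrile: SMD gives a barrier 0.8 kcal/mol higher than the conductor-like model. By charge is meant the IAO charge. The labelled atoms are the ring atoms C4, C5, C6, C7, C8 and O2 as drawn: C6-C4 and C5-O2 break there, C6-C8, C7-C5 and O2-C4 rise to double bonds, and C8-C7 drops to a single bond. Signs aside, the labelled atoms bear 0.21 e more charge at the transition state than at the reactant end of the path. Take 100 steps computed alike whose labelled atoms bear over 0.10 e more charge, signs aside, at the transition state: acetonitrile in the conductor-like model lowers the barrier in 62 of them, leaves it about the same in 21 and raises it in 17; this step is among the 62 with the lower barrier; in SMD acetonitrile lowers this step's barrier. This step's gas-phase barrier is better taken from ωB97M-V/def2-TZVP, which on the same geometries gives 36.9 kcal/mol.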